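The bonds to make and break stand in `C[S:9]C(F)(F)F.COc1ccc([C:5](=[O:7])[O:4][OH:8])cc1>>C[S@:9](C(F)(F)F)=[O:8].COc1ccc([C:5]([OH:7])=[O:4])cc1`: S9-O8 and H8-O7 form, while O8-H8 and O8-O4 break. As drawn, from left to right, this step is an oxidation of a sulfide or thiophene at sulfur by a peracid. Look at what each partner brings. Sulfur S9 carries a methyl group and a trifluoromethyl group, and it has no bond to oxygen yet. On the peracid, the chain runs from C5 through O4 to O8, and O8 holds H8, while O7 is the carbonyl oxygen on C5. O8 has to end up on S9, and H8 has to end up on O7. The acid group also swaps its roles: C5-O7 drops to a single bond and O4-C5 rises to a double bond.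

The saddle point and the minima on both sides were optimised at B3LYP-D3(BJ)/def2-SVP, and every other level here is a single point on those geometries. For anyone planning with this step, three things are open. How high is the barrier? How much energy comes out between the separated molecules of the two sides? How far do those two figures differ from level to level?

To start, what follows is electronic energy at B3LYP-D3(BJ)/def2-SVP in the gas phase wherever nothing else is named, with each barrier counted from the separated molecules. The calculation arrives at a barrier of 13.2 kcal/mol in electronic energy above the separated molecules at B3LYP-D3(BJ)/def2-SVP in the gas phase. Beside it stands a reaction energy in electronic energy between the separate, relaxed molecules of the two sides at B3LYP-D3(BJ)/def2-SVP in the gas phase that comes to -23.8 kcal/mol.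

Keeping the basis set, the next single point gives a barrier of 16.7 kcal/mol in electronic energy above the separated molecules at B3LYP/def2-SVP//B3LYP-D3(BJ)/def2-SVP in the gas phase. The same single point has a reaction energy in electronic energy between the separate, relaxed molecules of the two sides at B3LYP/def2-SVP//B3LYP-D3(BJ)/def2-SVP in the gas phase that comes to -23.0 kcal/mol. Set against the starting level, in electronic energy in the gas phase, the change from B3LYP-D3(BJ)/def2-SVP to B3LYP/def2-SVP//B3LYP-D3(BJ)/def2-SVP raises the barrier, counted from the separated molecules, by 3.5 kcal/mol.

A second basis set comes next, with a barrier of 16.3 kcal/mol in electronic energy above the separated molecules at B3LYP/6-31G(d)//B3LYP-D3(BJ)/def2-SVP in the gas phase. Its companion figure is a reaction energy in electronic energy between the separate, relaxed molecules of the two sides at B3LYP/6-31G(d)//B3LYP-D3(BJ)/def2-SVP in the gas phase that comes to -24.8 kcal/mol. Again against the starting level, in electronic energy in the gas phase, the change from B3LYP-D3(BJ)/def2-SVP to B3LYP/6-31G(d)//B3LYP-D3(BJ)/def2-SVP raises the barrier, counted from the separated molecules, by 3.1 kcal/mol.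

The remaining single point brings another functional and another basis set, and there the calculation reaches a barrier of 22.7 kcal/mol in electronic energy above the separated molecules at ωB97M-V/def2-TZVP//B3LYP-D3(BJ)/def2-SVP in the gas phase. For the overall step it has a reaction energy in electronic energy between the separate, relaxed molecules of the two sides at ωB97M-V/def2-TZVP//B3LYP-D3(BJ)/def2-SVP in the gas phase that comes to -37.9 kcal/mol. In electronic energy in the gas phase, the change from B3LYP-D3(BJ)/def2-SVP to ωB97M-V/def2-TZVP//B3LYP-D3(BJ)/def2-SVP raises the barrier, counted from the separated molecules, by 9.5 kcal/mol.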